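The starting structure, `COC(=O)c1ccc([C@:4]2(C(F)(F)F)[CH2:9][C:6](=O)[O:2]2)cc1`, is a four-membered lactone. Its carbon C4 carries two substituents outside the ring: a trifluoromethyl group and an aryl ring with a methyl ester group at the para position. C4 is bonded to the ring oxygen O2 and to the methylene carbon C9. C9 is bonded to the carbonyl carbon C6, which closes the ring through O2.

Two rival paths open this ring, and each cuts a pair of opposite ring bonds. The loss of a ketene path is `COC(=O)c1ccc([C@:4]2(C(F)(F)F)[CH2:9][C:6](=O)[O:2]2)cc1>>COC(=O)c1ccc([C:4](C(F)(F)F)=[O:2])cc1.O=[C:6]=[CH2:9]`. On this path C9-C4 and O2-C6 break, while C9-C6 and C4-O2 each rise to a double bond. It delivers a trifluoromethyl ketone and ketene. The loss of carbon dioxide path is `COC(=O)c1ccc([C@@:4]2(C(F)(F)F)[CH2:9][C:6](=O)[O:2]2)cc1>>COC(=O)c1ccc([C:4](C(F)(F)F)=[CH2:9])cc1.O=[C:6]=[O:2]`. There C9-C6 and C4-O2 break, while C9-C4 and O2-C6 each rise to a double bond. It delivers a trifluoromethyl-substituted styrene and carbon dioxide. The two paths are drawn from mirror images of the lactone, but either enantiomer can take either path.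

The forecaster reasoned that on the carbon dioxide path O2 would depart from C4 as a carboxylate-like fragment. It thought that the aryl ring would stabilise the partial positive character developing at C4. The forecaster argued that C9-C6 would then give way readily because the departing carbon dioxide would be very stable. It reasoned that C9-C4 on the ketene path would offer no good leaving character. The forecaster thought that a carbonyl next to the trifluoromethyl group would be energetically poor and that ketene would be a high-energy fragment. The forecaster expected that the loss of carbon dioxide path would have the lower barrier, and it guessed a figure for the gap.

Unless something else is named, an energy here is an electronic energy at ωB97M-V/def2-TZVP on geometries from B3LYP-D3(BJ)/def2-SVP in the gas phase, and a barrier is counted from the reactant at its lowest located minimum. The blind forecast that the loss of carbon dioxide path would have the lower barrier holds: the barrier in electronic energy above the reactant at its lowest located minimum at ωB97M-V/def2-TZVP//B3LYP-D3(BJ)/def2-SVP in the gas phase on the loss of a ketene path, 58.4 kcal/mol, is higher than that on the loss of carbon dioxide path, 46.6 kcal/mol. On the size of the gap, the blind forecast of 8.0 kcal/mol for the gap by which the loss of carbon dioxide path would lie below the other, both barriers taken in electronic energy above the reactant at its lowest located minimum at ωB97M-V/def2-TZVP//B3LYP-D3(BJ)/def2-SVP in the gas phase, came out 3.8 kcal/mol too small. In the calculation, the barrier in electronic energy above the reactant at its lowest located minimum at ωB97M-V/def2-TZVP//B3LYP-D3(BJ)/def2-SVP in the gas phase of the loss of carbon dioxide path lies 11.8 kcal/mol below that of the loss of a ketene path. The loss of carbon dioxide path is favoured over the loss of a ketene path, of the paths computed. The geometry's own level gives a second pair of barriers: the barrier in electronic energy above the reactant at its lowest located minimum at B3LYP-D3(BJ)/def2-SVP in the gas phase on the loss of carbon dioxide path, 38.4 kcal/mol, is lower than that on the loss of a ketene path, 53.1 kcal/mol. Next, the end points of the two reactions: the reaction energy in electronic energy between the separate, relaxed molecules of the two sides at ωB97M-V/def2-TZVP//B3LYP-D3(BJ)/def2-SVP in the gas phase on the loss of a ketene path, 32.6 kcal/mol, is higher than that on the loss of carbon dioxide path, -9.2 kcal/mol.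

The transition states remain to be compared. The charges are IAO charges and the bond orders are of Wiberg's kind, in the IAO basis, at B3LYP-D3(BJ)/def2-SVP. Take the two breaking bonds of the loss of a ketene path. C9-C4 has covered 63% of the way to its product bond order at the transition state of the loss of a ketene path, and O2-C6 has covered 62% of the way to its product bond order. C9-C4 and O2-C6 are about equally far along at the transition state of the loss of a ketene path, and the transition state of the loss of a ketene path is late. The loss of carbon dioxide path breaks the other pair of ring bonds. C9-C6 has covered 35% of the way to its product bond order at the transition state of the loss of carbon dioxide path, and C4-O2 has covered 82% of the way to its product bond order. At the transition state of the loss of carbon dioxide path, C4-O2 is further along than C9-C6, and the transition state of the loss of carbon dioxide path is central.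

The ring atoms can now be set side by side. At the methylene carbon, the charge on C9 at the transition state of the loss of carbon dioxide path, -0.37 e, is more positive than that at the transition state of the loss of a ketene path, -0.44 e. At the carbon bearing the aryl ring, the charge on C4 at the transition state of the loss of carbon dioxide path, 0.16 e, is more negative than that at the transition state of the loss of a ketene path, 0.29 e. At the carbonyl carbon, the charge on C6 at the transition state of the loss of carbon dioxide path, 0.57 e, is more positive than that at the transition state of the loss of a ketene path, 0.49 e. At the ring oxygen, the charge on O2 at the transition state of the loss of carbon dioxide path, -0.52 e, is more negative than that at the transition state of the loss of a ketene path, -0.45 e.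

Does the charge on O2 at the transition state go along with the barrier?

In this pair the lower barrier in electronic energy above the reactant at its lowest located minimum at ωB97M-V/def2-TZVP//B3LYP-D3(BJ)/def2-SVP in the gas phase goes with the more negative charge on O2 at the transition state.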